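`C[C:2](C)=[S+:1][O-:3].COC[C:8](C(=O)OC)=[CH2:6]`

Two new bonds have to be made here, C2-C8 and O3-C6, in `C[C:2](C)=[S+:1][O-:3].COC[C:8](C(=O)OC)=[CH2:6]>>COC[C@:8]1(C(=O)OC)[C:2](C)(C)[S:1][O:3][CH2:6]1`. Alongside them, C2-S1 drops to a single bond and C8-C6 drops to a single bond. C2 carries two methyl groups, S1 a formal plus charge and O3 a formal minus charge. On the alkene partner, C8 bears the methyl ester and a methoxymethyl group, and C6 is the methylene end. The product is neutral, with a five-membered ring running C2, S1, O3, C6, C8. The step drawn here, read from left to right, is a 1,3-dipolar cycloaddition of a sulfine (a thiocarbonyl oxide) to an alkene.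

The saddle point in question is endo, with the ester carbonyl group s-trans to the reacting double bond of the alkene, and its reacting atoms form a ring of five atoms. As someone who has to decide whether to try a reaction, I want a barrier as one number. So what is that number for this saddle point, and how far does it move when the method for the energy changes while the structures stay put? And what happens to it when a solvent enters?

For a starting figure, unless something else is named, an energy here is an electronic energy at ωB97M-V/def2-TZVP on geometries from B3LYP-D3(BJ)/def2-SVP in the gas phase, and a barrier is counted from the separated molecules. The step has to clear a barrier of 20.5 kcal/mol in electronic energy above the separated molecules at ωB97M-V/def2-TZVP//B3LYP-D3(BJ)/def2-SVP in the gas phase.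

Now I change the method for the energy. The barrier in electronic energy above the separated molecules in the gas phase, always with the saddle point and the minima on both sides as optimised at B3LYP-D3(BJ)/def2-SVP, comes to 7.5 kcal/mol at B3LYP-D3(BJ)/def2-SVP, 21.2 kcal/mol at B3LYP/6-31G(d), 19.1 kcal/mol at B3LYP-D3(BJ)/def2-TZVP, 12.8 kcal/mol at ωB97X-D/def2-SVP and 20.5 kcal/mol at ωB97M-V/def2-TZVP. Each of these can also be read as a gap from the method that produced the structures. Set against B3LYP-D3(BJ)/def2-SVP, B3LYP/6-31G(d)//B3LYP-D3(BJ)/def2-SVP raises the barrier, counted from the separated molecules, by 13.7 kcal/mol, both in electronic energy in the gas phase. The next comparison uses the same reference: set against B3LYP-D3(BJ)/def2-SVP, B3LYP-D3(BJ)/def2-TZVP//B3LYP-D3(BJ)/def2-SVP raises the barrier, counted from the separated molecules, by 11.6 kcal/mol, both in electronic energy in the gas phase. Third, set against B3LYP-D3(BJ)/def2-SVP, ωB97X-D/def2-SVP//B3LYP-D3(BJ)/def2-SVP raises the barrier, counted from the separated molecules, by 5.3 kcal/mol, both in electronic energy in the gas phase.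

One of the opening questions is still open. For one solvent, going from the gas phase to a conductor-like polarizable continuum model of acetonitrile at B3LYP-D3(BJ)/def2-SVP, in electronic energy, raises the barrier, counted from the separated molecules, by 3.1 kcal/mol, and going from the gas phase to the SMD (solvation model based on density) continuum model of acetonitrile at B3LYP-D3(BJ)/def2-SVP, in electronic energy, raises the barrier, counted from the separated molecules, by 2.9 kcal/mol. For the other, going from the gas phase to a conductor-like polarizable continuum model of toluene at B3LYP-D3(BJ)/def2-SVP, in electronic energy, raises the barrier, counted from the separated molecules, by 1.6 kcal/mol, and going from the gas phase to the SMD (solvation model based on density) continuum model of toluene at B3LYP-D3(BJ)/def2-SVP, in electronic energy, raises the barrier, counted from the separated molecules, by 2.3 kcal/mol.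

Where does all this lead? The path ends at the ring product. The step shows a reaction energy of -20.6 kcal/mol in electronic energy between the minima at the two ends of the path at B3LYP-D3(BJ)/def2-SVP in the gas phase. It also shows a reaction energy of -17.7 kcal/mol in electronic energy between the minima at the two ends of the path at ωB97M-V/def2-TZVP//B3LYP-D3(BJ)/def2-SVP in the gas phase.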